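`C1CC1[N+:2](=[CH2:4])[O-:6].C/[CH:7]=[N:1]/C`

Take C4-C7 and O6-N1, the two bonds that have to be made, and find their atoms in the reaction as drawn: `C1CC1[N+:2](=[CH2:4])[O-:6].C/[CH:7]=[N:1]/C>>C[C@@H:7]1[CH2:4][N:2](C2CC2)[O:6][N:1]1C`. The step drawn here, read from left to right, is a 1,3-dipolar cycloaddition of a nitrone to an imine. This way round is one of two ways in which these two partners could add; calculation alone does not settle which way such partners take in an experiment. What are you looking at on the left? One molecule, `[CH2:4]=[N+:2]([O-:6])C1CC1`, is the nitrone: N2 carries a formal positive charge and a cyclopropyl group, O6 carries a formal negative charge, and C4 is a methylene end, double-bonded to N2. The other, `C/[CH:7]=[N:1]/C`, is the imine: C7 carries a methyl group and one hydrogen, and its double bond runs to N1, which carries a methyl group of its own. Which atoms bond to which? You join the methylene end C4 to the imine carbon C7, and the nitrone oxygen O6 to the imine nitrogen N1. C4-N2 drops to a single bond, and C7-N1 drops to a single bond. At the saddle point the reacting atoms form a ring of five atoms, in the endo shape. What is new in `C[C@@H:7]1[CH2:4][N:2](C2CC2)[O:6][N:1]1C`? A ring runs through C7, C4, N2, O6 and N1, both formal charges are gone, and C7 is now a stereocentre, as drawn. Both barriers start from the separated molecules; B3LYP-D3(BJ)/def2-SVP, gas phase, is the level of geometries, harmonic frequencies and energies alike; in this class two molecules meet at the saddle point. The zero-point energy is the vibrational energy left at absolute zero; the saddle point's share less the starting point's is added to the electronic barrier. With zero-point energy the barrier of this step reads 18.4 kcal/mol, in electronic energy 16.5 kcal/mol: they differ by the correction, +1.9 kcal/mol. A median correction of +2.0 kcal/mol comes from 65 counted steps of the class; the range +1.6 kcal/mol to +2.2 kcal/mol covers four of five; the step told here lies inside that range. An estimate for a further step of the class: its electronic barrier and 2.0 kcal/mol on top, give or take 0.4 kcal/mol; at least four counted steps in five bear that out. Here: 18.5 kcal/mol by the sum, 18.4 kcal/mol by the calculation: 0.1 kcal/mol apart, inside the margin.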